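Start with the drawing: `CCOC(=O)[C:4]([S:8][CH2:1][CH:5]=[CH2:3])=[CH2:6]`. C4 carries the ethyl ester group and has two further neighbours: a methylene end, C6, joined to it by a double bond, and the sulfur atom S8. On its other side S8 is bonded to C1, the methylene of an allyl group, and that chain runs on to C5 and ends in the double bond C5-C3. Only hydrogens sit on C1, C5, C3 and C6, so the one substituent on the reacting atoms is the ester group on C4.

The change as drawn is `CCOC(=O)[C:4]([S:8][CH2:1][CH:5]=[CH2:3])=[CH2:6]>>CCOC(=O)[C:4](=[S:8])[CH2:6][CH2:3][CH:5]=[CH2:1]`. C6-C3 forms and S8-C1 breaks. C4-S8 rises to a double bond and C6-C4 drops to a single bond. C1-C5 rises to a double bond and C5-C3 drops to a single bond. The ester group ends up next to a carbon-sulfur double bond, and the chain now ends in a new alkene.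

There is one set of bonds here and two ways to arrange it. The atoms S8, C4, C6, C3, C5 and C1 form a ring of six atoms at the transition state, and the two paths go by the shape of that ring. On the chair path the six atoms lie roughly as in the chair form of cyclohexane, and on the boat path roughly as in its boat form.

From the structures the forecaster expected that the chair path would have the lower barrier. The forecaster reasoned that in the boat the two halves of the ring would lie one above the other, with their pi systems forced into a repulsive eclipsed arrangement. It reasoned that the terminal hydrogens should also come into closer contact there. The ester group on C4 should sit outside the ring in both shapes and should not tell them apart strongly. The forecaster reasoned that the long carbon-sulfur bonds should enlarge the ring and loosen the eclipsing in the boat. It guessed a size for the gap between the two barriers on that footing.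

The level is ωB97M-V/def2-TZVP//B3LYP-D3(BJ)/def2-SVP in the gas phase and the energies are given in electronic energy, unless something else is named; a barrier is counted from the reactant at its lowest located minimum. The blind forecast that the chair path would have the lower barrier holds: the barrier in electronic energy above the reactant at its lowest located minimum at ωB97M-V/def2-TZVP//B3LYP-D3(BJ)/def2-SVP in the gas phase on the chair path, 23.4 kcal/mol, is lower than that on the boat path, 31.9 kcal/mol. On the size of the gap, the blind forecast of 4.0 kcal/mol for the gap by which the chair path would lie below the other, both barriers taken in electronic energy above the reactant at its lowest located minimum at ωB97M-V/def2-TZVP//B3LYP-D3(BJ)/def2-SVP in the gas phase, came out 4.5 kcal/mol too small.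

On the computed barriers, the chair path is favoured over the boat path, of the paths computed, and the barrier in electronic energy above the reactant at its lowest located minimum at ωB97M-V/def2-TZVP//B3LYP-D3(BJ)/def2-SVP in the gas phase of the chair path lies 8.5 kcal/mol below that of the boat path. The two paths also come with a second pair of barriers, and the barrier in electronic energy above the reactant at its lowest located minimum at B3LYP-D3(BJ)/def2-SVP in the gas phase on the boat path, 24.9 kcal/mol, is higher than that on the chair path, 18.3 kcal/mol. Both paths run to `C=CCCC(=S)C(=O)OCC`, and the reaction energy in electronic energy between the separate, relaxed molecules of the two sides at ωB97M-V/def2-TZVP//B3LYP-D3(BJ)/def2-SVP in the gas phase on the boat path, -0.2 kcal/mol, and that on the chair path, -0.2 kcal/mol, are about the same.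

Now to the saddle points themselves, and to the two bonds that are being made and broken in the ring. Take the chair: the calculation has 2.04 Å for C6-C3 and 2.25 Å for S8-C1 at the chair transition state. Then the boat: the optimised structure has 2.15 Å for C6-C3 and 2.40 Å for S8-C1 at the boat transition state.

The bond orders are of Wiberg's kind, in the IAO basis, at B3LYP-D3(BJ)/def2-SVP. Measured that way, the share of its change in bond order that C6-C3 has made at the chair transition state, 50%, is larger than that at the boat transition state, 42%. For the breaking bond, the share of its change in bond order that S8-C1 has made at the boat transition state, 57%, is larger than that at the chair transition state, 46%. The transition state is central in both paths.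

Does the S8-C1 distance at the transition state go along with the barrier here?

In this pair the lower barrier in electronic energy above the reactant at its lowest located minimum at ωB97M-V/def2-TZVP//B3LYP-D3(BJ)/def2-SVP in the gas phase goes with the shorter S8-C1 distance at the transition state.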